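`CNC(=O)[C@H:2]([CH2:5][CH:1]=[CH2:8])[CH:7]=[CH2:6]>>CNC(=O)/[CH:2]=[CH:7]\[CH2:6][CH2:8][CH:1]=[CH2:5]`

`O=[N+]([O-])[C@H:2]([CH2:5][CH:1]=[CH2:8])[CH:7]=[CH2:6]>>O=[N+]([O-])/[CH:2]=[CH:7]\[CH2:6][CH2:8][CH:1]=[CH2:5]`

Taken from left to right as drawn, the one reaction is a Cope rearrangement and so is the other.

The single change between the two structures is the group on C2: the methylcarbamoyl member carries a methylcarbamoyl group there, joined through its carbonyl carbon, and the nitro member carries a nitro group, joined through nitrogen. On the left-hand side of each reaction stands an open-chain diene. Its C2 is a stereocentre bearing one hydrogen, the changed group, a vinyl arm made of C7 and C6, and an allyl arm made of C5, C1 and C8. On the right-hand side stands an unbranched open-chain diene with C6 and C8 in the middle of the chain: one end is the terminal alkene of C1 and C5, the other the alkene of C2 and C7, drawn cis. Going from left to right, C8-C6 forms and C5-C2 breaks. C1-C5 rises to a double bond and C2-C7 rises to a double bond, while C8-C1 drops to a single bond and C7-C6 drops to a single bond. In both members and on both sides, the changed group sits directly on C2, an atom whose bonds change.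

Neither the kind of energy nor the medium changes: each number is an electronic reaction energy in the gas phase; one definition serves both members: right-hand side less left-hand side, taken between the reactant and the product, each at its lowest located minimum; lower means more negative or less positive, and a lower member is named only where the two differ by more than 1.0 kcal/mol; reactants and products keep the structures optimised at B3LYP-D3(BJ)/def2-SVP, at whichever level their energy is computed.

Taken at B3LYP-D3(BJ)/def2-SVP, the reaction energy is -1.3 kcal/mol in the methylcarbamoyl member's case and 0.7 kcal/mol in the nitro member's; the two differ by 2.0 kcal/mol, with the methylcarbamoyl member the lower.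

At B3LYP-D3(BJ)/def2-TZVP the methylcarbamoyl member shows a reaction energy of -1.0 kcal/mol, the nitro member one of 1.4 kcal/mol, so that the methylcarbamoyl member lies 2.4 kcal/mol lower.

On paper, the nitro member's reaction forwards and the methylcarbamoyl member's backwards add up to an exchange, whose energy is the nitro member's reaction energy less the methylcarbamoyl member's.

As the level changes, the methylcarbamoyl member's reaction energy shifts by +0.3 kcal/mol, the nitro member's by +0.7 kcal/mol; with its sign, the difference is +2.0 kcal/mol before and +2.4 kcal/mol after the change, 0.4 kcal/mol apart.

In this class, where 249 pairs of 192 reactions are counted, the median sizes are 0.5 kcal/mol for the shift of a reaction energy and 0.5 kcal/mol for the change of a difference; in eight pairs out of ten the change stays at 0.9 kcal/mol or less; a lower member is named at B3LYP-D3(BJ)/def2-SVP in 184 pairs; at B3LYP-D3(BJ)/def2-TZVP that member stays lower in 166, gives way in none, and the call is too close in 18; that count includes this pair.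

If the pair is a new one of this class, no correction is applied: the difference at B3LYP-D3(BJ)/def2-SVP is taken over at B3LYP-D3(BJ)/def2-TZVP, and eight times out of ten that misses by 0.9 kcal/mol or less; the ranking is kept in 166 of 184 ranked pairs; single reaction energies are shifted no more than differences in this class: 0.5 kcal/mol against 0.5 kcal/mol in the median; the counts compare one setting with the other and give no verdict on either level.

Carried over unchanged, this pair's difference would be off by 0.4 kcal/mol, within the 0.9 kcal/mol allowed; at B3LYP-D3(BJ)/def2-SVP as at B3LYP-D3(BJ)/def2-TZVP, the lower reaction energy belongs to the methylcarbamoyl member.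

How often such an estimate holds was counted on some computed cases of the class; for further cases it may hold less often.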